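The forecaster could see the structures, the bonds that change, the level and the medium. It could see no number of the calculation. I start where it started, with the drawing. The reactant, with its labels, is `FC(F)[C:2]1=[CH:4][CH2:10][CH:8]=[CH:7][CH2:5]1`. The products are `FC(F)c1ccccc1` and `[H][H]`.

The step drawn here, read from left to right, is a loss of dihydrogen from a cyclohexa-1,4-diene to an arene.

I read the ring atom by atom. Six carbons make up the ring. C2 carries the difluoromethyl group and has a double bond to C4. C7 and C8 share the other double bond. C5 and C10 are the two saturated ring carbons, and they stand opposite each other. H5 is bonded to C5, and H10 is bonded to C10. Two bonds break, H10-C10 and C5-H5. One bond forms, H10-H5. All six ring bonds change their order on the way to the product ring. That much is settled by the drawing alone.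

Now I follow the forecaster's reasoning. The forecaster pictured one concerted move of both hydrogens. It reasoned that the cost would lie in stretching two carbon-hydrogen bonds, which it mistook for strong ones, though both are doubly allylic and so unusually weak. The forecaster assumed that this step would need high temperatures, and it inferred its barrier from that. It reasoned that the difluoromethyl group on C2 would shift that figure only slightly, as a remote group. For the geometry, the forecaster expected both carbon-hydrogen bonds to be stretched well past their normal length and still unbroken. It expected H10-H5 to be largely formed already, a bit longer than in free dihydrogen. The forecaster reasoned that two hydrogens could come close while still partly bonded to carbon. It also reasoned that breaking and making would keep pace and that the two sides would lie close in energy. The forecaster concluded that the transition state should be central.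

That is the whole forecast. I take the energies now. The level is M06-2X/def2-TZVP//B3LYP-D3(BJ)/def2-SVP in the gas phase and the energies are given in electronic energy, unless something else is named; a barrier is counted from the reactant at its lowest located minimum. The step as a whole comes with a reaction energy of 1.9 kcal/mol in electronic energy between the separate, relaxed molecules of the two sides at M06-2X/def2-TZVP//B3LYP-D3(BJ)/def2-SVP in the gas phase. Next I want the height of the climb. The calculation arrives at a barrier in electronic energy above the reactant at its lowest located minimum at M06-2X/def2-TZVP//B3LYP-D3(BJ)/def2-SVP in the gas phase that comes to 52.0 kcal/mol. The blind forecast of 46.0 kcal/mol for the barrier in electronic energy above the reactant at its lowest located minimum at M06-2X/def2-TZVP//B3LYP-D3(BJ)/def2-SVP in the gas phase lies 6.0 kcal/mol under the calculated value.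

On to the geometry, one bond at a time. I begin on C5. The path opens with C5-H5 measuring 1.11 Å at the reactant end of the path. The optimised saddle point has C5-H5 measuring 1.50 Å at the transition state. The forecast of 1.47 Å for C5-H5 is 0.03 Å shorter than the calculated value and counts as a hit. I cross the ring to C10. There the path opens with H10-C10 measuring 1.11 Å at the reactant end of the path. The saddle point has H10-C10 measuring 1.51 Å at the transition state. H10-C10 at the transition state, 1.51 Å, and C5-H5, 1.50 Å, are about the same.

Now the new bond between the two hydrogens. The computed transition state has H10-H5 measuring 1.03 Å at the transition state. The forecast of 1.02 Å for H10-H5 is 0.01 Å shorter than the calculated value and counts as a hit. The path closes with H10-H5 measuring 0.76 Å at the product end of the path.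

One question remains, the look of the transition state. I need the motion there. The saddle point carries a single imaginary frequency of 1423i cm-1. H10-H5 makes up 46% of the stretching of the three forming and breaking bonds in the imaginary mode. H10-C10 makes up 26% of the stretching of the three forming and breaking bonds in the imaginary mode, and C5-H5 makes up 27% of the stretching of the three forming and breaking bonds in the imaginary mode. The path has a single stage, and along the path H10-C10 and C5-H5 change together.

I turn to the bonding. By bond order is meant the Wiberg bond order in the IAO basis, by charge the IAO charge, at B3LYP-D3(BJ)/def2-SVP. The three reacting bonds show a bond order of 0.43 for H10-H5 at the transition state, a bond order of 0.45 for H10-C10 and a bond order of 0.46 for C5-H5. Around the ring I read a bond order of 1.19 for C10-C4, a bond order of 1.20 for C10-C8 and a bond order of 1.16 for C2-C5. The remaining ring bonds show a bond order of 1.20 for C5-C7, a bond order of 1.66 for C4-C2 and a bond order of 1.70 for C7-C8.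

I check the charges on the reacting atoms next. The hydrogens open with H10 with a charge of 0.14 e at the reactant end of the path and H5 with a charge of 0.15 e. The saddle point gives H10 with a charge of 0.04 e at the transition state and H5 with a charge of 0.04 e. The two ring carbons open with C10 with a charge of -0.25 e at the reactant end of the path and C5 with a charge of -0.25 e. At the saddle point I find C10 with a charge of -0.15 e at the transition state and C5 with a charge of -0.15 e.

Now I ask how far each bond has come. H10-C10 has covered 51% of the way to its product bond order, and C5-H5 has covered 50% of the way to its product bond order. H10-C10 and C5-H5 are about equally far along at the transition state. H10-H5 has covered 43% of the way to its product bond order at the transition state. On average the three forming and breaking bonds stand at 48% of their change in bond order. The calculation also assigns a synchronicity of 0.95 at the transition state. The blind forecast that the transition state would be central holds: the transition state is central.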